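Two bonds of the ring have to break in `C[c:5]1[n:3][n:2](-c2c(F)c(F)c(F)c(F)c2F)[c:1](=O)[o:4]1>>C[C:5]#[N+:3][N-:2]c1c(F)c(F)c(F)c(F)c1F.O=[C:1]=[O:4]`: C5-O4 and N2-C1. The reactant's ring has five atoms, C1, N2, N3, C5 and O4; a methyl group stands on C5, a carbonyl oxygen on C1, and a benzene ring with five fluorine atoms on N2. Once those two bonds are gone, C1 leaves with both its oxygens, and C1-O4 rises to a double bond. The atoms C5, N3 and N2 remain as a chain, with C5-N3 drawn as a triple bond, a formal positive charge on N3 and a formal negative charge on N2. The step drawn here, read from left to right, is a loss of carbon dioxide from a 1,3,4-oxadiazol-2(3H)-one to a nitrile imine.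

The saddle point between these two sides and the minima on both of them were optimised at B3LYP-D3(BJ)/def2-SVP in the gas phase; every other level named here is a single point on those geometries. How high does the barrier stand at the level of the geometries? How far does the number differ at each of the others, and what of the reaction energy? In what follows, unless something else is named, an energy here is an electronic energy at B3LYP-D3(BJ)/def2-SVP in the gas phase, and a barrier is counted from the reactant at its lowest located minimum.

The shifts come ahead of the barriers. The opening comparison keeps the basis set and removes the dispersion term: going from B3LYP-D3(BJ)/def2-SVP to B3LYP/def2-SVP//B3LYP-D3(BJ)/def2-SVP, in electronic energy in the gas phase, moves the barrier, counted from the reactant at its lowest located minimum, by 0.1 kcal/mol, which counts as about the same. Next the basis set changes while the functional stays: going from B3LYP-D3(BJ)/def2-SVP to B3LYP-D3(BJ)/def2-TZVP//B3LYP-D3(BJ)/def2-SVP, in electronic energy in the gas phase, lowers the barrier, counted from the reactant at its lowest located minimum, by 2.6 kcal/mol. Two further functionals remain, each with a basis set of its own. For the first of them, going from B3LYP-D3(BJ)/def2-SVP to M06-2X/6-311+G(d,p)//B3LYP-D3(BJ)/def2-SVP, in electronic energy in the gas phase, raises the barrier, counted from the reactant at its lowest located minimum, by 3.3 kcal/mol. For the second, going from B3LYP-D3(BJ)/def2-SVP to PBE0-D3(BJ)/def2-TZVP//B3LYP-D3(BJ)/def2-SVP, in electronic energy in the gas phase, raises the barrier, counted from the reactant at its lowest located minimum, by 4.8 kcal/mol.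

How high does the saddle point stand at each of these levels, taken in that order? In the calculation, on the geometries optimised at B3LYP-D3(BJ)/def2-SVP, the saddle point's and those of the minima on both sides, the barrier in electronic energy above the reactant at its lowest located minimum in the gas phase comes to 50.9 kcal/mol at B3LYP-D3(BJ)/def2-SVP, 51.0 kcal/mol at B3LYP/def2-SVP, 48.3 kcal/mol at B3LYP-D3(BJ)/def2-TZVP, 54.2 kcal/mol at M06-2X/6-311+G(d,p) and 55.7 kcal/mol at PBE0-D3(BJ)/def2-TZVP.

The other end of the path remains: the chain and carbon dioxide set against the ring. The calculation arrives at a 39.4 kcal/mol reaction energy in electronic energy between the separate, relaxed molecules of the two sides at B3LYP-D3(BJ)/def2-SVP in the gas phase. Beside it stand a 34.6 kcal/mol reaction energy in electronic energy between the separate, relaxed molecules of the two sides at B3LYP/def2-SVP//B3LYP-D3(BJ)/def2-SVP in the gas phase and a 33.0 kcal/mol reaction energy in electronic energy between the separate, relaxed molecules of the two sides at B3LYP-D3(BJ)/def2-TZVP//B3LYP-D3(BJ)/def2-SVP in the gas phase. The remaining two levels give a 40.5 kcal/mol reaction energy in electronic energy between the separate, relaxed molecules of the two sides at M06-2X/6-311+G(d,p)//B3LYP-D3(BJ)/def2-SVP in the gas phase and a 42.2 kcal/mol reaction energy in electronic energy between the separate, relaxed molecules of the two sides at PBE0-D3(BJ)/def2-TZVP//B3LYP-D3(BJ)/def2-SVP in the gas phase.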